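At the reactant end of the path, before any bond has started to change, the molecule is `C[C@]1([N+](=O)[O-])C=CO1`, a four-membered ring of three carbons and one oxygen. The ring holds one carbon-carbon double bond, and its remaining carbon carries no hydrogen. With labels on the reacting atoms, the whole step as drawn is `C[C@:2]1([N+](=O)[O-])[CH:1]=[CH:6][O:3]1>>C/[C:2]([N+](=O)[O-])=[CH:1]/[CH:6]=[O:3]`. As drawn, from left to right, this step is a four-electron ring opening of a 2H-oxete.

Go round the ring atom by atom. C2 is the saturated carbon. Inside the ring it is bonded to O3 and to C1. Outside the ring it carries a methyl group and a nitro group, with the nitro nitrogen attached directly to C2. That gives C2 four different neighbours, and it is drawn as a stereocentre. C1 and C6 are the two carbons of the double bond. Each bears one hydrogen and no other substituent. C6 is also bonded to O3, and O3 has no partners beyond C2 and C6. The oxygen of the ring is therefore attached directly to the double bond at C6 and to the substituted carbon at C2.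

Now the changes, read off the two drawings. O3-C2 breaks, and this is the one bond that is lost outright. No bond forms between atoms that were unconnected in the reactant. O3-C6 rises to a double bond. C1-C2 rises to a double bond. C6-C1 drops to a single bond. The methyl group and the nitro group stay on C2 throughout, and neither has a bond among those that change.

The product is `C/[C:2](=[CH:1]/[CH:6]=[O:3])[N+](=O)[O-]`, an open chain with no ring left in it. Its four reacting atoms run in a line from C2 through C1 and C6 to O3. One end of that line is an aldehyde, with C6 holding its hydrogen and doubly bonded to O3. At the other end, C2 is an alkene carbon with three neighbours: C1, the methyl group and the nitro group. It is no longer a stereocentre, and the product is drawn as one defined isomer about C1-C2.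

Energies are electronic, at B3LYP-D3(BJ)/def2-SVP in the gas phase, counted from the minimum at the reactant end of the path; how far a bond has come means the share made of its change in Wiberg bond order between the path's two ends. This step's barrier is 26.0 kcal/mol and its reaction energy -22.5 kcal/mol. At the saddle point O3-C2 measures 1.98 Å (bond order 0.49). At the saddle point the breaking bond has come 52% of its way; its class, 209 steps computed alike, has a median of 48%, with eight of ten from 45% to 57%: this step lies inside that span. Up to a reaction energy of -27.6 kcal/mol, their median, these steps make up the more downhill half, with saddle points at a median of 48%; the other half at 50%: 2 points apart, the more downhill half the less far along, but step by step the tie is weak (a correlation of +0.23 between reaction energy and progress; under +0.50): in this class the two halves do not part clearly; this step is of the less downhill half. Its class beside two others computed alike, in the order of their median reaction energies; each gives that median and the median of how far the bonds have come at the saddle points: a 1,3-dipolar cycloaddition of an azomethine imine to an alkene, 120 steps: -37.5 kcal/mol, 31%; this step's class, 209 steps: -27.6 kcal/mol, 48%; a loss of dihydrogen from a five-membered ring (a 1,4-elimination across the ring), 128 steps: +10.1 kcal/mol, 47%. Within 9 points of the median of this step's class: there lie eight of ten or more of its steps, and so much a next step of the class has to allow for.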